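Question: how high is the barrier, and what does the transition state look like, when the nitrile `C[C@@H](O)[C@@H](C)C#N` rearranges to the isonitrile `[C-]#[N+][C@H](C)[C@@H](C)O`?

On seeing the structures, the forecaster thought of a shift of one carbon atom from one end of the cyano group to the other. The labelled reaction is `C[C@@H](O)[C@@H:5](C)[C:1]#[N:8]>>C[C@@H](O)[C@@H:5](C)[N+:8]#[C-:1]`. C5 bears a methyl group, a hydrogen and a carbon that carries a hydroxyl group and a methyl group. The C5-C1 bond breaks and the C5-N8 bond forms. The reacting atoms C5, C1 and N8 make a ring of three atoms at the transition state, and the other atoms keep their partners.

The forecaster pictured C5 bridging C1 and N8 in a roughly triangular arrangement. It reasoned that the cyano unit would behave somewhat like a cyanide anion, while C5 would carry a good part of a positive charge. The forecaster argued that the alkyl groups on C5 should help to hold that charge, so the shift should be somewhat easier than that of a plain methyl group. The forecaster held that the neighbouring carbon with its hydroxyl group would pull electrons slightly and would offer no strong participation. It reasoned that a shift across a triple bond should be very costly, since both bonds to the migrating carbon would be long and weak at the bridged point. The guess for the barrier was expected to follow from these thoughts.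

On the position of the transition state, the forecaster reasoned that the isonitrile should lie appreciably above the nitrile, so the transition state should look like the product and come late. On the lengths, the forecaster expected both partial bonds to be stretched beyond normal single bonds. It thought that the forming bond would be a little longer than the breaking one, since the new bond would not yet be established.

Now the calculation, beginning with geometry. In the nitrile the calculation gives C5-C1 measuring 1.47 Å at the reactant end of the path, and in the isonitrile it gives C5-N8 measuring 1.43 Å at the product end of the path. Between them, the path has a single stage. The saddle point has a single imaginary frequency of 405i cm-1 and shows lengths of 1.85 Å for C5-N8 and 1.87 Å for C5-C1 at the transition state. For what comes next, the charges are IAO charges and the bond orders are of Wiberg's kind, in the IAO basis, at B3LYP-D3(BJ)/def2-SVP. The calculation finds a C5-N8 bond order of 0.46 at the transition state and a C5-C1 bond order of 0.46. Counted as progress, C5-N8 stands at 45% of its change in bond order, and C5-C1 stands at 58% of its change in bond order. On average the two forming and breaking bonds stand at 51% of their change in bond order, and the calculation gives a synchronicity of 0.88 at the transition state.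

The charges speak to the pictured cation and anion. For the migrating carbon the calculation gives -0.14 e on C5 at the reactant end of the path and then 0.02 e on C5 at the transition state. The carbon of the cyano group carries 0.12 e on C1 at the reactant end of the path and then -0.11 e on C1 at the transition state. The nitrogen atom carries -0.24 e on N8 at the reactant end of the path and then -0.22 e on N8 at the transition state.

The energies come next, and for them the level is ωB97M-V/def2-TZVP//B3LYP-D3(BJ)/def2-SVP in the gas phase and the energies are given in electronic energy, unless something else is named; a barrier is counted from the minimum at the reactant end of the path. The calculation gives a reaction energy of 19.0 kcal/mol in electronic energy between the minima at the two ends of the path at ωB97M-V/def2-TZVP//B3LYP-D3(BJ)/def2-SVP in the gas phase. As for the climb to the saddle point, on this one geometry the barrier in electronic energy above the minimum at the reactant end of the path in the gas phase comes to 62.5 kcal/mol at B3LYP-D3(BJ)/def2-SVP, 58.1 kcal/mol at M06-2X/def2-TZVP and 57.1 kcal/mol at ωB97M-V/def2-TZVP.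

The verdicts go guess by guess. On the barrier, the blind forecast of 58.0 kcal/mol for the barrier in electronic energy above the minimum at the reactant end of the path at ωB97M-V/def2-TZVP//B3LYP-D3(BJ)/def2-SVP in the gas phase came out 0.9 kcal/mol too high, which counts as a hit. On the place of the saddle point along the path, the blind forecast that the transition state would be late does not hold: this is a central transition state. On the forming bond, the blind forecast of 1.88 Å for C5-N8 at the transition state came out 0.03 Å too long, which counts as a hit. On the breaking bond, the forecast of 1.83 Å for C5-C1 came out 0.04 Å too short, which counts as a hit.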